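As drawn in `C=C/[CH:8]=[N+:9](/C)[O-:3].N#CC[CH:5]=[CH2:6]>>C=C[C@H:8]1[N:9](C)[O:3][CH2:6][C@@H:5]1CC#N`, a vinyl group sits on C8 of one molecule, a methyl group on the neighbouring N9, and a cyanomethyl group on C5 of the other molecule, while C6 is a methylene end. As drawn, from left to right, this step is a 1,3-dipolar cycloaddition of a nitrone to an alkene.

The nitrone is `C=C/[CH:8]=[N+:9](/C)[O-:3]`. Its reacting chain runs from C8 through N9 to O3. C8 carries one hydrogen and the vinyl group and is doubly bonded to N9; N9 carries the formal positive charge and the methyl group; O3 carries the formal negative charge and is bonded to N9 alone. The vinyl group stands outside that chain, and its double bond is drawn unchanged in the product. The alkene is `N#CC[CH:5]=[CH2:6]`. Its double bond joins C5 to C6; C5 bears one hydrogen and the cyanomethyl group, and C6 bears two hydrogens. The cyano group stands one methylene away from C5 and takes no part in the bonds that change.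

Two bonds form in this step: C8-C5 links the carbon end of the nitrone to the substituted alkene carbon, and O3-C6 links the oxygen to the methylene end. C8-N9 drops to a single bond, and C5-C6 drops to a single bond. The transition state is endo, and at this saddle point the reacting atoms form a ring of five atoms.

The product, `C=C[C@@H:8]1[C@@H:5](CC#N)[CH2:6][O:3][N:9]1C`, holds a new ring of five atoms and no formal charges. C8 and C5 are adjacent ring carbons, each now a stereocentre, and they bear the vinyl and cyanomethyl groups.

Barriers from the separated molecules, in electronic energy, in the gas phase, on geometries optimised at B3LYP-D3(BJ)/def2-SVP. +5.1 kcal/mol: by so much this step's barrier moves from B3LYP-D3(BJ)/def2-SVP, 11.3 kcal/mol, to B3LYP-D3(BJ)/def2-TZVP, 16.4 kcal/mol. Its class, 299 steps computed alike, has a median of +5.5 kcal/mol for that change, with eight of ten from +4.3 kcal/mol to +6.6 kcal/mol: this step lies inside that span. The barrier at B3LYP-D3(BJ)/def2-SVP with the class's median added came within 1.2 kcal/mol of the barrier at B3LYP-D3(BJ)/def2-TZVP in eight of ten or more of these steps: allow for as much on a next step of the class. Tried on this step: 16.8 kcal/mol expected, 16.4 kcal/mol found at B3LYP-D3(BJ)/def2-TZVP: off by 0.4 kcal/mol, inside the allowance.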